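`CC(O)[CH2:8][N:4](N)[C:9](C)=O`

The question is what this step does to its bonds and what barrier it has. As drawn, nitrogen N4 of the reactant carries three groups: an acetyl group through its carbonyl carbon C9, an amino group, and the methylene carbon C8, which is joined to a carbon bearing a hydroxyl group and a methyl group: `CC(O)[CH2:8][N:4](N)[C:9](C)=O>>CC(O)/[CH:8]=[N:4]\N.C[CH:9]=O`. Sorted by what happens to the bonds, this step stands with steps that start from one molecule, from two public data sets, recomputed at one level, in which likewise a carbon-hydrogen bond forms, a carbon-hydrogen bond breaks, a carbon-nitrogen bond breaks and a carbon-nitrogen single bond becomes a double bond. Of a structure only the changing bonds, and which of them have an atom in common, decide on membership; 10 non-hydrogen atoms is the largest member's size. C8 holds two hydrogens, and H8 is one of them. C9 holds a methyl group and the carbonyl oxygen besides its bond to N4, and it has no hydrogen in the reactant. N4 has no hydrogen either. The product side needs the former H8 on C9: the C8-H8 bond breaks and the C9-H8 bond forms. The N4-C9 bond breaks as well, which separates the acetyl group from the nitrogen. At the saddle point C8, H8, C9 and N4 are the reacting atoms, and they form a ring of four atoms. Two molecules result. One is acetaldehyde, whose aldehyde carbon C9 now bears the former H8. The other holds the new double bond, as C8-N4 rises to a double bond; C8 now bears one hydrogen and N4 has two neighbours only. In this class one molecule passes through the saddle point; level, geometries and harmonic frequencies: B3LYP-D3(BJ)/def2-SVP, gas phase; both barriers count from the minimum at the reactant end of the path. The zero-point energy is the vibrational energy left at absolute zero; the saddle point's share less the starting point's is added to the electronic barrier. With zero-point energy the barrier of this step reads 78.6 kcal/mol, in electronic energy 82.4 kcal/mol: they differ by the correction, -3.8 kcal/mol. 83 steps of the class are counted: their median correction is -4.1 kcal/mol, and four of five run from -5.1 kcal/mol to -3.6 kcal/mol; this step's correction lies inside that range. An estimate for a further step of the class: its electronic barrier with 4.1 kcal/mol taken off, give or take 1.0 kcal/mol; at least four counted steps in five bear that out. Here: 82.4 kcal/mol less 4.1 kcal/mol leaves 78.3 kcal/mol, against 78.6 kcal/mol computed: 0.3 kcal/mol apart, inside the margin.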